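How close can a forecast from the structures alone come to the calculation for this ring losing its sulfur dioxide?

Let us start with what the forecaster could see, and what it could not. It could see the drawn structures, the bonds that change, the level and the medium, while every computed number stayed hidden from it. Here is the step as drawn, so that you can read along: `C[C@H:8]1[C:4](c2cccc(C#N)c2)=[CH:6][CH2:7][S:1]1(=O)=O>>C/[CH:8]=[C:4](\c1cccc(C#N)c1)[CH:6]=[CH2:7].O=[S:1]=O`. As drawn, from left to right, this step is a cheletropic loss of sulfur dioxide from a 3-sulfolene to a diene.

Walk round the reactant with me. Its ring has five atoms. The members are S1, C8, C4, C6 and C7, and S1 is bonded to both C8 and C7. S1 also carries two oxygens. C8 carries a methyl group. C4 carries a benzene ring with a cyano group meta to the point of attachment. C4 and C6 share the double bond of the ring, and C7 is a methylene carbon. On the right of the arrow, S1 stands apart with its two oxygens, and the carbon chain runs from C8 through C4 and C6 to C7. C8-S1 and C7-S1 break. C8-C4 rises to a double bond, C6-C7 rises to a double bond, and C4-C6 drops to a single bond.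

Now follow the forecaster. The forecaster reasoned that two strong bonds to sulfur would weaken before the conjugation of the diene was gained. It expected the aryl ring on C4 to extend that conjugation and to ease the climb relative to the parent sulfolene. The forecaster judged the cyano group too remote to matter much for the barrier. The forecaster concluded that these arguments were enough to name a figure for the barrier.

For the distances, the forecaster reasoned that the methyl group on C8 would stabilise the unsaturated carbon as it developed. It expected C8-S1 to break further ahead and to be the longer of the two distances at the transition state. It expected C7-S1 to lag at the bare methylene end. The forecaster pictured the transition state sitting midway between the sulfone and the separated diene plus sulfur dioxide.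

Now we can walk along the computed path. The path has a single stage. The optimised reactant has C8-S1 at 1.86 Å at the reactant end of the path and C7-S1 at 1.84 Å. At the saddle point the calculation places C8-S1 at 2.20 Å at the transition state. The forecast of 2.48 Å for C8-S1 is 0.28 Å longer than the calculated value. Turning to the methylene end of the ring, the optimised structure has C7-S1 at 2.38 Å. The forecast of 2.32 Å for C7-S1 is 0.06 Å shorter than the calculated value and counts as a hit. C7-S1 at the transition state, 2.38 Å, is longer than C8-S1, 2.20 Å. The forecast that C8-S1 would break further ahead and be the longer of the two does not hold.

Distance is one measure of a bond, and its order is a second. By bond order is meant the Wiberg bond order in the IAO basis, by charge the IAO charge, at B3LYP-D3(BJ)/def2-SVP. For the two bonds to sulfur, the transition state has C8-S1 with a bond order of 0.40 at the transition state and C7-S1 with a bond order of 0.31. In the carbon chain of the coming diene, the same structure has C8-C4 with a bond order of 1.28, C6-C7 with a bond order of 1.41 and C4-C6 with a bond order of 1.46.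

Charges are worth reading too, each atom beside itself at the start. For sulfur, the calculation places 1.90 e on S1 at the reactant end of the path and next 1.52 e on S1 at the transition state. The carbon with the methyl group has -0.28 e on C8 at the reactant end of the path, then -0.17 e on C8 at the transition state. The methylene carbon has -0.44 e on C7 at the reactant end of the path, then -0.31 e on C7 at the transition state.

How far along the path does the transition state stand? C8-S1 stands at 47% of its change in bond order, and C7-S1 stands at 59% of its change in bond order. The two breaking bonds have made 53% of their change in bond order on average. The structure also has a synchronicity of 0.89 at the transition state. The blind forecast that the transition state would be central holds: the saddle point is central.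

That leaves the energies. The level is ωB97M-V/def2-TZVP//B3LYP-D3(BJ)/def2-SVP in the gas phase and the energies are given in free energy (low modes after Grimme, 1 atm), unless something else is named; a barrier is counted from the minimum at the reactant end of the path. Across the whole step the calculation sets a 9.5 kcal/mol reaction energy in free energy (low modes after Grimme, 1 atm) between the minima at the two ends of the path at ωB97M-V/def2-TZVP//B3LYP-D3(BJ)/def2-SVP in the gas phase.

What does a surrounding medium do to the climb? Going from the gas phase to the SMD (solvation model based on density) continuum model of acetonitrile at B3LYP-D3(BJ)/def2-SVP, in electronic energy, raises the barrier, counted from the minimum at the reactant end of the path, by 2.2 kcal/mol. Going from the gas phase to the SMD (solvation model based on density) continuum model of toluene at B3LYP-D3(BJ)/def2-SVP, in electronic energy, raises the barrier, counted from the minimum at the reactant end of the path, by 1.1 kcal/mol.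

Last comes the climb itself, taken across several levels. The barrier in free energy (low modes after Grimme, 1 atm) above the minimum at the reactant end of the path in the gas phase, always with the saddle point and the minima on both sides as optimised at B3LYP-D3(BJ)/def2-SVP, comes to 16.6 kcal/mol at B3LYP-D3(BJ)/def2-SVP, 21.5 kcal/mol at B3LYP-D3(BJ)/def2-TZVP, 24.5 kcal/mol at M06-2X/6-311+G(d,p), 25.6 kcal/mol at ωB97X-D/6-311+G(d,p) and 29.7 kcal/mol at ωB97M-V/def2-TZVP. The blind forecast of 31.0 kcal/mol for the barrier in free energy (low modes after Grimme, 1 atm) above the minimum at the reactant end of the path at ωB97M-V/def2-TZVP//B3LYP-D3(BJ)/def2-SVP in the gas phase lies 1.3 kcal/mol over the calculated value and counts as a hit.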